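`C[CH:7]=O.N[C:2](O)=[O:3]`

What sits on the reacting atoms? In `C[CH:7]=O` the carbon C7 carries a methyl group, a doubly bonded oxygen and the hydrogen H7. In `O=[C:2](O)[NH2:5]` the carbon C2 carries a hydroxyl group, the amino nitrogen N5 and a doubly bonded oxygen, which the second channel labels O3, as in `N[C:2](O)=[O:3]`.

Which bonds change in each channel? Both channels share two events: C7-H7 breaks and H7-C2 forms. In channel 1, written `C[CH:7]=O.O=[C:2](O)[NH2:5]>>C[C:7](=O)[NH2:5].O=[CH:2]O`, C2-N5 breaks as well and C7-N5 forms, and two molecules result, `CC(N)=O` and `O=CO`. In channel 2, written `C[CH:7]=O.N[C:2](O)=[O:3]>>C[C:7](=O)[O:3][C@H:2](N)O`, C7-O3 forms and the amino group stays on C2, giving the single product `CC(=O)O[C@H](N)O`. In each channel the reacting atoms make up a ring of four atoms at the transition state.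

What would one expect from the structures alone? The forecaster reasoned that channel 1 is a double exchange in which a full single bond to the amino group would have to be given up within one four-membered ring. It thought that such an exchange between neutral molecules should be very costly. For channel 2 the forecaster argued that only one single bond would be broken, and that the double bond of the acceptor would be consumed in place of a second one. The forecaster judged that the carbonyl oxygen should add readily to the aldehyde carbon. The forecaster expected that channel 2 would have the lower barrier, by a clear gap.

How far have the bonds come at the two saddle points? A word on the measure: the bond orders are of Wiberg's kind, in the IAO basis, at B3LYP-D3(BJ)/def2-SVP on the data set's geometries. In channel 1, C7-H7 has made 60% of its change in bond order at the transition state of channel 1, and H7-C2 has made 51% of its change in bond order. For the two bonds to nitrogen, C7-N5 has made 49% of its change in bond order, and C2-N5 has made 35% of its change in bond order. On the breaking bond to nitrogen: at the transition state of channel 1, C7-H7 is further along than C2-N5, and H7-C2 is further along than C2-N5 at the transition state of channel 1. In channel 2, C7-H7 has made 54% of its change in bond order at the transition state of channel 2, H7-C2 has made 43% of its change in bond order, and C7-O3 has made 52% of its change in bond order.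

What sets the two saddle points apart? On the shared breaking bond: the share of its change in bond order that C7-H7 has made at the transition state of channel 2, 54%, is smaller than that at the transition state of channel 1, 60%. On the shared forming bond: the share of its change in bond order that H7-C2 has made at the transition state of channel 2, 43%, is smaller than that at the transition state of channel 1, 51%. On position: the transition state is central in both channels. On how evenly the changes are spread: the synchronicity at the transition state of channel 1, 0.90, and that at the transition state of channel 2, 0.93, are about the same.

How high are the barriers? The convention comes before the energies: unless something else is named, an energy here is an electronic energy at B3LYP-D3/TZVP in the gas phase, and a barrier is counted from the separate reactants, each as the data set optimised it on its own. The energies are the RGD1 data set's own, at B3LYP-D3/TZVP; the set assigned each saddle point to its reaction with a trained classifier and reports no path followed from any of them at a DFT level; bond orders and charges are ours, at B3LYP-D3(BJ)/def2-SVP on the data set's geometries. On which barrier lies below the other: the blind forecast that channel 2 would have the lower barrier holds: the barrier in electronic energy at B3LYP-D3/TZVP in the gas phase (above the separate reactants, each as the data set optimised it on its own) on channel 2, 48.3 kcal/mol, is lower than that on channel 1, 51.0 kcal/mol. On the size of the gap: the blind forecast of 12.0 kcal/mol for the gap by which channel 2 would lie below the other, both barriers taken in electronic energy at B3LYP-D3/TZVP in the gas phase (above the separate reactants, each as the data set optimised it on its own), came out 9.3 kcal/mol too large. The calculation gives the difference directly: the barrier in electronic energy at B3LYP-D3/TZVP in the gas phase (above the separate reactants, each as the data set optimised it on its own) of channel 2 lies 2.7 kcal/mol below that of channel 1.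

What of the two product sides? The calculation finds that the reaction energy in electronic energy at B3LYP-D3/TZVP in the gas phase (between the molecules of the two sides, each as the data set optimised it on its own) on channel 1, -7.6 kcal/mol, and that on channel 2, -7.8 kcal/mol, are about the same.

What can be said of the outcome? No winner is named among these channels: the data set holds further channels from this reactant that are not told here.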